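`CC(C)(C)[N:2]=[N+:4]=[N-:3].C[C:9]#[C:7]Br>>CC(C)(C)[n:2]1[n:4][n:3][c:7](Br)[c:9]1C`

`Clc1ccc([N:2]=[N+:4]=[N-:3])cc1.C[C:9]#[C:7]Br>>C[c:9]1[n:2](-c2ccc(Cl)cc2)[n:4][n:3][c:7]1Br`

The pair shown is made of two reactions of a single class: from left to right as drawn, a 1,3-dipolar cycloaddition of an azide to an alkyne each time.

One group is exchanged between the two reactions: the tert-butyl group of the tert-butyl member is a 4-chlorophenyl group in the 4-chlorophenyl member. On each left-hand side stand two molecules: an azide with the chain N2, N4, N3, and an alkyne, common to both members, with the triple bond C9-C7, where C9 bears a methyl group and C7 a bromine atom. On each right-hand side stands one molecule, a triazole, whose five-membered ring holds N2, N4, N3, C7 and C9 in that order. For both reactions the right-hand side has two bonds that the left-hand side has not: N2-C9 and N3-C7. No bond between labelled atoms is gone. C9-C7, drawn triple on the left-hand side, is a ring bond on the right-hand side, and N4-N3, drawn double on the left-hand side, is a ring bond there too. The changed group stands on N2 on both sides, directly on an atom whose bonds change: N2 is the end of the azide chain on the left-hand side and the ring atom bonded to C9 and N4 on the right-hand side. The chlorine atom of the 4-chlorophenyl group stands further off, para to the ring carbon bonded to N2.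

The structures of reactants and products were optimised once, at B3LYP-D3(BJ)/def2-SVP, and both levels use them; one definition serves both members: right-hand side less left-hand side, taken between the separate, relaxed molecules of the two sides; gas phase and electronic energy are common to the four reaction energies; a difference of 1.0 kcal/mol or less is too close to call; above that, the lower reaction energy is the more negative or less positive one.

For the reaction energy at B3LYP-D3(BJ)/def2-SVP the calculation returns -73.6 kcal/mol for the tert-butyl member and -72.3 kcal/mol for the 4-chlorophenyl member: the tert-butyl member is lower in reaction energy by 1.3 kcal/mol.

The reaction energies at ωB97M-V/def2-TZVP are -74.9 kcal/mol (the tert-butyl member) and -74.2 kcal/mol (the 4-chlorophenyl member): a difference of 0.7 kcal/mol, too close to call.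

The difference, the 4-chlorophenyl member's reaction energy less the tert-butyl member's, is itself a reaction energy: that of a formal exchange, the 4-chlorophenyl member's reaction run forwards and the tert-butyl member's run backwards.

On going from B3LYP-D3(BJ)/def2-SVP to ωB97M-V/def2-TZVP the reaction energy of the tert-butyl member shifts by -1.3 kcal/mol, the one of the 4-chlorophenyl member by -1.9 kcal/mol; the difference between the two changes by 0.6 kcal/mol, from +1.3 kcal/mol to +0.7 kcal/mol.

For this class the count runs over 420 pairs, which draw on 327 reactions: the median sizes are 0.6 kcal/mol for the shift of a reaction energy and 0.4 kcal/mol for the change of a difference; in eight pairs out of ten the change stays at 0.8 kcal/mol or less; ranking is possible at B3LYP-D3(BJ)/def2-SVP for 264 pairs: at ωB97M-V/def2-TZVP the ranking comes out the same in 237, opposite in none, too close to call in 27; this pair is part of that count.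

For one more pair from the class, carry the difference at B3LYP-D3(BJ)/def2-SVP over unchanged; eight times out of ten the difference at ωB97M-V/def2-TZVP lies within 0.8 kcal/mol of that; the lower member stays the lower in 237 of 264 pairs that can be ranked; for a single reaction energy the median shift is 0.6 kcal/mol, above the difference's 0.4 kcal/mol yet under two times that; agreement between the two settings is counted; the accuracy of either level is a separate matter.

Carried over unchanged, this pair's difference would be off by 0.6 kcal/mol, within the 0.8 kcal/mol allowed; and a ranking is possible at B3LYP-D3(BJ)/def2-SVP (the tert-butyl member lower) but not at ωB97M-V/def2-TZVP.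

How often such an estimate holds was counted on some computed cases of the class; for further cases it may hold less often.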